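`COCC1(COC)C[C:1](=[O+:3][O-:6])C1`

C1 sits in a cyclobutane ring, and its two ring neighbours are methylene groups. The fourth ring atom, bonded to both methylenes, is a quaternary carbon that carries two methoxymethyl groups. C1 itself bears no hydrogen; its one other partner is O3. The step as drawn is `COCC1(COC)C[C:1](=[O+:3][O-:6])C1>>COCC1(COC)C[C:1]2(C1)[O:3][O:6]2`. The step drawn here, read from left to right, is a closure of a carbonyl oxide to a dioxirane. In the reactant C1 is double-bonded to O3, and O3 is single-bonded to the terminal O6. O3 carries a formal positive charge and O6 a formal negative charge. C1-O6 forms, and C1-O3 drops to a single bond. The product holds a new three-membered ring of C1, O3 and O6, with neither oxygen charged. C1 now bears two oxygens and its two ring methylenes, and it is the one atom shared by the new ring and the cyclobutane. The geometries come from B3LYP-D3(BJ)/def2-SVP; the barriers, electronic energies in the gas phase, count from the reactant at its lowest located minimum. Between M06-2X/def2-TZVP and ωB97M-V/def2-TZVP this step's barrier moves by -2.5 kcal/mol: from 19.5 kcal/mol to 17.0 kcal/mol. Computed alike, 32 steps of its class show a median move of -2.5 kcal/mol; between -2.8 kcal/mol and -2.3 kcal/mol fall eight of ten moves: this step lies inside that span. For a next step of this class computed alike, add the class's median to its barrier at M06-2X/def2-TZVP and allow 0.3 kcal/mol either way for the barrier at ωB97M-V/def2-TZVP: eight of ten or more of the steps counted came within the allowance. With no median added, this step's two barriers, 19.5 kcal/mol and 17.0 kcal/mol, are 2.5 kcal/mol apart; the median puts the sum at 17.0 kcal/mol, a distance of 0.0 kcal/mol: within the allowance. None of the 32 steps counted is this step.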